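Which groups sit on the reacting atoms in `C[Si](C)(C)[C:2]#[N+:7][O-:8].CC/[CH:9]=[CH:5]/C=O>>CC[C@@H:9]1[C:2]([Si](C)(C)C)=[N:7][O:8][C@H:5]1C=O`? C2 carries a trimethylsilyl group, and its one other neighbour is N7. C9 carries an ethyl group and one hydrogen. C5 carries an aldehyde group and one hydrogen. The two alkene carbons therefore bear different groups, and the aldehyde carbon is attached directly to C5.

What does each molecule bring to the step? The silicon-bearing molecule brings a chain of three atoms, C2, N7 and O8, with a triple bond C2-N7, a formal plus charge on N7 and a formal minus charge on O8. Its two ends are C2 and O8. The other molecule brings the double bond C9-C5, and its two ends are C9 and C5.

Which atoms meet which? The product as drawn has C2 bonded to C9 and O8 bonded to C5. So C2-C9 forms and O8-C5 forms, while C9-C5 drops to a single bond. The carbon-nitrogen link C2-N7 is a double bond in the product, and N7 and O8 bear no formal charge there.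

What does the product look like? It has a five-membered ring of C9, C2, N7, O8 and C5, holding one oxygen and one nitrogen side by side. The ethyl group stays on C9, the trimethylsilyl group on C2 and the aldehyde group on C5, all three outside the ring. The drawing fixes the configuration at C9 and at C5.

What shape does the step pass through? All these changes belong to the same step. In the calculation the reacting atoms at the transition state form a ring of five atoms, and the aldehyde carbonyl group is s-cis to the reacting double bond C9-C5.

How high is that saddle point above the complex of the two partners?

Energies are electronic, at B3LYP-D3(BJ)/def2-SVP; the barrier is counted from the complex of the two partners; each number in a solvent rests on single points at the gas-phase geometries and is set against the gas phase; 0.5 kcal/mol or less counts as about the same. The structure in question is the saddle point on the way to the new bonds C2-C9 and O8-C5. The calculation gives this step a barrier of 21.5 kcal/mol in the gas phase.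

In the conductor-like model acetonitrile lowers the barrier by 1.8 kcal/mol and toluene lowers it by 0.9 kcal/mol. In SMD acetonitrile lowers the barrier by 2.3 kcal/mol and toluene lowers it by 1.2 kcal/mol. The conductor-like model and SMD lie within 0.5 kcal/mol of each other in the barrier, for each solvent.

Charges are IAO charges. The labelled atoms are C2, N7 and O8 of the silicon-bearing chain and C9 and C5 of the alkene; at them C2-C9 and O8-C5 form, C9-C5 drops to a single bond and the triple bond C2-N7 becomes a double bond. Signs aside, the labelled atoms bear 0.24 e less charge at the transition state than at the reactant end of the path. Take 100 steps computed alike whose labelled atoms bear over 0.10 e less charge, signs aside, at the transition state: acetonitrile in the conductor-like model lowers the barrier in 31 of them, leaves it about the same in 36 and raises it in 33; this step is among the 31 with the lower barrier; in SMD acetonitrile lowers this step's barrier.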